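A: In `CC[C:6]1=[CH:5][C:1](=O)[C@H:9]1Cl` the four-membered ring holds a carbonyl group at C1, a chlorine on C9 and an ethyl group on C6, while C5 carries one hydrogen. C1 and C9 are direct ring neighbours.

B: And what has to change to reach `CC/C(C=C=O)=C/Cl`?

A: C1-C9 breaks and the ring opens. C1-C5 rises to a double bond, C6-C9 rises to a double bond, and C5-C6 drops to a single bond. As drawn, from left to right, this step is an electrocyclic ring opening of a cyclobutenone to a vinylketene.

B: What would somebody working from the drawing alone have guessed?

A: The forecaster reasoned that the step trades a carbon-carbon sigma bond for a high-energy cumulated ketene. It expected the opening to end slightly uphill. The forecaster reasoned that the chlorine turns inward toward the ketene arm, and it expected that to add a penalty to the barrier of the parent ring.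

B: How high is the saddle point, then?

A: Unless something else is named, an energy here is an electronic energy at ωB97M-V/def2-TZVP on geometries from B3LYP-D3(BJ)/def2-SVP in the gas phase, and a barrier is counted from the reactant at its lowest located minimum. For this opening the calculation finds a barrier in electronic energy above the reactant at its lowest located minimum at ωB97M-V/def2-TZVP//B3LYP-D3(BJ)/def2-SVP in the gas phase that comes to 36.2 kcal/mol. The blind forecast of 33.0 kcal/mol for the barrier in electronic energy above the reactant at its lowest located minimum at ωB97M-V/def2-TZVP//B3LYP-D3(BJ)/def2-SVP in the gas phase came out 3.2 kcal/mol too low.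

B: And the energy of the whole step?

A: Reactant and product are separated by a reaction energy in electronic energy between the separate, relaxed molecules of the two sides at ωB97M-V/def2-TZVP//B3LYP-D3(BJ)/def2-SVP in the gas phase that comes to -0.7 kcal/mol. On that end of the step, the blind forecast of 5.0 kcal/mol for the reaction energy in electronic energy between the separate, relaxed molecules of the two sides at ωB97M-V/def2-TZVP//B3LYP-D3(BJ)/def2-SVP in the gas phase came out 5.7 kcal/mol too high.

B: What happens to the barrier under other kinds of energy?

A: Zero-point energy brings us to a barrier in electronic energy with zero-point energy above the reactant at its lowest located minimum at ωB97M-V/def2-TZVP//B3LYP-D3(BJ)/def2-SVP in the gas phase that comes to 34.4 kcal/mol. Enthalpy gives a barrier in enthalpy above the reactant at its lowest located minimum at ωB97M-V/def2-TZVP//B3LYP-D3(BJ)/def2-SVP in the gas phase that comes to 34.5 kcal/mol. The harmonic treatment of free energy yields a barrier in free energy (harmonic, 1 atm) above the reactant at its lowest located minimum at ωB97M-V/def2-TZVP//B3LYP-D3(BJ)/def2-SVP in the gas phase that comes to 34.3 kcal/mol.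

B: And the soft vibrations?

A: The treatment after Grimme places each vibration's entropy between that of a harmonic oscillator and that of a free rotor, the softer the vibration the closer to the rotor, while zero-point energy and enthalpy stay harmonic. That treatment arrives at a barrier in free energy (low modes after Grimme, 1 atm) above the reactant at its lowest located minimum at ωB97M-V/def2-TZVP//B3LYP-D3(BJ)/def2-SVP in the gas phase that comes to 34.4 kcal/mol.

B: Now the standard state.

A: Changing it in the harmonic case yields a barrier in free energy (harmonic, 1 M) above the reactant at its lowest located minimum at ωB97M-V/def2-TZVP//B3LYP-D3(BJ)/def2-SVP in the gas phase that comes to 34.3 kcal/mol. With the low modes after Grimme the same change yields a barrier in free energy (low modes after Grimme, 1 M) above the reactant at its lowest located minimum at ωB97M-V/def2-TZVP//B3LYP-D3(BJ)/def2-SVP in the gas phase that comes to 34.4 kcal/mol.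

B: Same geometries, other levels?

A: The barrier in electronic energy above the reactant at its lowest located minimum in the gas phase, always with the saddle point and the minima on both sides as optimised at B3LYP-D3(BJ)/def2-SVP, comes to 33.7 kcal/mol at B3LYP-D3(BJ)/def2-SVP, 37.4 kcal/mol at M06-2X/6-31G(d), 35.2 kcal/mol at PBE0-D3(BJ)/def2-TZVP, 38.8 kcal/mol at ωB97X-D/def2-SVP and 36.2 kcal/mol at ωB97M-V/def2-TZVP.

B: And each of them beside the level of the geometry?

A: Set against B3LYP-D3(BJ)/def2-SVP, PBE0-D3(BJ)/def2-TZVP//B3LYP-D3(BJ)/def2-SVP raises the barrier, counted from the reactant at its lowest located minimum, by 1.6 kcal/mol, both in electronic energy in the gas phase. Set against B3LYP-D3(BJ)/def2-SVP, M06-2X/6-31G(d)//B3LYP-D3(BJ)/def2-SVP raises the barrier, counted from the reactant at its lowest located minimum, by 3.7 kcal/mol, both in electronic energy in the gas phase. Set against B3LYP-D3(BJ)/def2-SVP, ωB97X-D/def2-SVP//B3LYP-D3(BJ)/def2-SVP raises the barrier, counted from the reactant at its lowest located minimum, by 5.1 kcal/mol, both in electronic energy in the gas phase.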